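Reading `O=S(=O)(c1ccccc1)[N:5]=[N+:2]=[N-:8].C/[CH:4]=[CH:6]/C=O>>C[C@@H:4]1[N:8]=[N:2][N:5](S(=O)(=O)c2ccccc2)[C@H:6]1C=O`, the bonds to be made are N5-C6 and N8-C4, and no bond is drawn as broken. The step drawn here, read from left to right, is a 1,3-dipolar cycloaddition of an azide to an alkene.

What does the azide bring to these bonds? It is benzenesulfonyl azide, with a chain of three nitrogen atoms: N5, N2 and N8. N5 carries the sulfonyl group, whose sulfur also bears a phenyl ring and two oxygen atoms. N2 has a positive formal charge and N8 a negative one.

What does the alkene bring? It is crotonaldehyde, drawn with a trans double bond C6-C4. C4 carries a methyl group and one hydrogen, and C6 carries the aldehyde group and one hydrogen.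

Which nitrogen bonds to which carbon? N5, the nitrogen with the sulfonyl group, bonds to C6, the carbon with the aldehyde group. N8 bonds to C4, the carbon with the methyl group.

What becomes of the bonds already there? C6-C4 drops to a single bond, and N5-N2 drops to a single bond. The product has a ring of five atoms, N5, N2, N8, C4 and C6, with a double bond between N8 and N2. C4 and C6 are stereocentres as drawn.

What shape does the calculation give the transition state? At the saddle point the reacting atoms form a ring of five atoms, and the arrangement is s-cis: the non-reacting carbonyl group on C6 has its oxygen on the same side of its bond to C6 as the double bond C6-C4.

All barriers rest on electronic energies from B3LYP-D3(BJ)/def2-SVP; each barrier stands above the separated molecules; nothing was optimised in a solvent model: the gas-phase geometries are kept, and the energy in such a model is computed on them as they are. The barrier of this step is 13.3 kcal/mol in the gas phase, 15.2 kcal/mol in a conductor-like polarizable continuum model of toluene; that makes a shift of +1.9 kcal/mol. Among the steps counted for the class, 759 in all, the same change of medium shifts the barrier by +0.9 kcal/mol in the median, and by +0.4 kcal/mol to +1.6 kcal/mol in eight of ten; this step belongs to those counted and lies above that span. As for a further step of this class, its barrier in the gas phase plus 0.9 kcal/mol stands for the one in the conductor-like model of toluene, in most cases within 0.7 kcal/mol, the span's greatest distance from the median; no error of a continuum model is in that margin, only the spread of the shift; the margin of this class is larger than half of its median shift (0.7 kcal/mol against 0.9 kcal/mol): in eight of ten counted steps the barrier shifts the same way, by +0.4 kcal/mol at one end and +1.6 kcal/mol at the other. On the present step 13.3 kcal/mol plus 0.9 kcal/mol comes out at 14.2 kcal/mol; computed in the conductor-like model of toluene, the barrier is 15.2 kcal/mol; the two lie 1.0 kcal/mol apart, outside the margin; had nothing been added, 1.9 kcal/mol would lie between the two.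

How often such an estimate holds was counted on some computed cases of the class; for further cases it may hold less often.

B3LYP-D3(BJ)/def2-SVP puts this step's gas-phase barrier too low: on the same geometries ωB97M-V/def2-TZVP gives 21.3 kcal/mol.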